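What is drawn next to the reacting atoms? Take the acetyl member as a first case: `CC(=O)[C:5]([CH:6]=[CH2:1])=[CH2:9].N#Cc1cccc([CH:3]=[O:2])c1>>CC(=O)[C:5]1=[CH:6][CH2:1][O:2][C@@H:3](c2cccc(C#N)c2)[CH2:9]1`. The diene `[CH2:1]=[CH:6][C:5](=[CH2:9])C(C)=O` carries its acetyl group on C5, and C5 is bonded to C9 and to C6, while C6 is bonded to C1. The aldehyde `N#Cc1cccc([CH:3]=[O:2])c1` brings C3 and O2, with a benzene ring on C3 that carries a cyano group. That aldehyde is the same in all four members. Two bonds form in each member, C9-C3 and C1-O2, and the ring that closes holds six atoms: C1, O2, C3, C9, C5 and C6. C3-O2 drops to a single bond. C9-C5 and C6-C1 drop to single bonds as well, and C5-C6 rises to a double bond.

What differs? Only the group on C5, the carbon directly bonded to the reacting end C9. The other dienes are `[CH2:1]=[CH:6][C:5](=[CH2:9])F` with a fluoro group, `[CH2:1]=[CH:6][C:5](=[CH2:9])OC` with a methoxy group and `[CH2:1]=[CH:6][C:5](=[CH2:9])C(F)(F)F` with a trifluoromethyl group. Sorted by the atom attached to C5, the methoxy and fluoro members have oxygen and fluorine there, and the acetyl and trifluoromethyl members have carbon.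

From these drawings alone, what should the order of the barriers be? The forecaster reasoned that the aldehyde would be the electron-poor partner. The barrier should then depend on how much density the diene could bring to C9 for its attack on C3. The forecaster expected that the methoxy group would give the lowest barrier by donating strongly toward C9. The forecaster judged that the fluoro group would come second as a weak donor that would also pull inductively. The acetyl group should draw density away from C9 and stand above both of these. The forecaster reasoned that the trifluoromethyl group would withdraw strongly and would give the highest barrier of the four.

That ordering needs numbers to test it. Energies are given in electronic energy at ωB97M-V/def2-TZVP//B3LYP-D3(BJ)/def2-SVP in the gas phase and a barrier is counted from the separated molecules, unless something else is named. The members are compared by their exo transition states, and the endo ones are left out. The blind forecast that the barriers would rise in the order the methoxy member, the fluoro member, the acetyl member and the trifluoromethyl member does not hold: in rising order of the barrier in electronic energy above the separated molecules at ωB97M-V/def2-TZVP//B3LYP-D3(BJ)/def2-SVP in the gas phase: the acetyl member, 22.7 kcal/mol, and the methoxy member, 23.7 kcal/mol, about the same; the fluoro member, 25.1 kcal/mol, and the trifluoromethyl member, 25.5 kcal/mol, about the same. How much room does this leave for any explanation? The four members span a range of 2.8 kcal/mol between the lowest and the highest value of the barrier in electronic energy above the separated molecules at ωB97M-V/def2-TZVP//B3LYP-D3(BJ)/def2-SVP in the gas phase in the series.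

What can be set beside those barriers? Start with the energy of the whole reaction. For the first diene the calculation finds a reaction energy for the acetyl member of -30.8 kcal/mol in electronic energy between the separate, relaxed molecules of the two sides at ωB97M-V/def2-TZVP//B3LYP-D3(BJ)/def2-SVP in the gas phase. Next comes a reaction energy for the fluoro member of -25.1 kcal/mol in electronic energy between the separate, relaxed molecules of the two sides at ωB97M-V/def2-TZVP//B3LYP-D3(BJ)/def2-SVP in the gas phase. The third case gives a reaction energy for the methoxy member of -26.1 kcal/mol in electronic energy between the separate, relaxed molecules of the two sides at ωB97M-V/def2-TZVP//B3LYP-D3(BJ)/def2-SVP in the gas phase. The last case gives a reaction energy for the trifluoromethyl member of -28.5 kcal/mol in electronic energy between the separate, relaxed molecules of the two sides at ωB97M-V/def2-TZVP//B3LYP-D3(BJ)/def2-SVP in the gas phase. Does the reaction energy go along with the barrier here?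

Among the four members, in two of the three pairs that differ in both, the lower barrier in electronic energy above the separated molecules at ωB97M-V/def2-TZVP//B3LYP-D3(BJ)/def2-SVP in the gas phase goes with the lower reaction energy between the separate, relaxed molecules of the two sides, in the other one with the higher: the two do not go one way together; in one further pair the barrier differs though the reaction energy does not.

Now the charges. Charges are IAO charges and bond orders are Wiberg bond orders in the IAO basis, at B3LYP-D3(BJ)/def2-SVP. What does the reacting end of the diene carry? In rising order of the charge on C9 at the transition state: the methoxy member, -0.35 e, and the fluoro member, -0.34 e, about the same; the trifluoromethyl member, -0.28 e, and the acetyl member, -0.27 e, about the same. And the oxygen of the aldehyde? In rising order of the charge on O2 at the transition state: the methoxy member, -0.47 e; the fluoro member, -0.44 e, and the acetyl member, -0.42 e, and the trifluoromethyl member, -0.42 e, about the same. The two remaining reacting atoms still need checking, member by member. The optimised structures have a charge of 0.15 e on C3 at the transition state of the acetyl member and a charge of -0.11 e on C1, then a charge of 0.15 e on C3 at the transition state of the fluoro member and a charge of -0.11 e on C1. The other two members have a charge of 0.16 e on C3 at the transition state of the methoxy member and a charge of -0.12 e on C1, then a charge of 0.15 e on C3 at the transition state of the trifluoromethyl member and a charge of -0.11 e on C1.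

How far have the bonds come at the saddle point? The transition state is central in all four members. On average the two forming bonds stand at 42% of their change in bond order at the transition state of the acetyl member, and on average the two forming bonds stand at 43% of their change in bond order at the transition state of the fluoro member. On average the two forming bonds stand at 44% of their change in bond order at the transition state of the methoxy member, and on average the two forming bonds stand at 42% of their change in bond order at the transition state of the trifluoromethyl member.

One question is left: how evenly do C9-C3 and C1-O2 change? The first pair shows a synchronicity of 0.96 at the transition state of the acetyl member and a synchronicity of 0.93 at the transition state of the fluoro member. The remaining pair shows a synchronicity of 0.80 at the transition state of the methoxy member and a synchronicity of 0.99 at the transition state of the trifluoromethyl member. Two members can be stated bond by bond. C9-C3 is further along than C1-O2 at the transition state of the methoxy member. Likewise, at the transition state of the trifluoromethyl member, C9-C3 and C1-O2 are about equally far along.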